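A: Start from the drawing. The reactant `C[C@:4]1(C=O)[O:2][CH2:3]1` is an epoxide, a ring of three atoms: C4, O2 and C3. C4 carries a methyl group and a formyl group. C3 is a methylene end, and H3 is one of its hydrogens.

B: And the product?

A: `C[C@H:4](C=O)[O+:2]=[CH-:3]`. The ring is gone. C4-C3 breaks, C3-H3 breaks and C4-H3 forms. C4 ends as a saturated carbon with the methyl group, the formyl group, the former H3 and O2. C3 keeps only O2 and one hydrogen, drawn with a formal negative charge next to a formally positive oxygen.

B: The reacting atoms C3, C4 and H3 make a ring of three atoms at the transition state. What would one expect from the structures alone?

A: The forecaster reasoned that the formyl group would take up negative charge building on C4, and that the lone pair on O2 would support positive charge on C3. It expected the ring bond to stretch ahead of the hydrogen. The forecaster thought that H3 would then cross as a proton onto C4, so it pictured a single barrier with two recognizable stages.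

B: And the position and height of the top?

A: The forecaster judged that the product would be costly to make, so the transition state should look like the product. It guessed a barrier on the grounds that a ring bond would be lost and a carbene centre would be created.

B: Then walk the path. Conventions before anything else.

A: On the energies, unless something else is named, an energy here is an electronic energy at B3LYP-D3(BJ)/def2-SVP in the gas phase, and a barrier is counted from the minimum at the reactant end of the path. On the bonds, charges are IAO charges and bond orders are Wiberg bond orders in the IAO basis.

B: Take a point on the reactant side. Where do H3 and the ring bond stand there?

A: The calculation gives that at 23% of the stretch of the path in which the bonds change the electronic energy at B3LYP-D3(BJ)/def2-SVP in the gas phase is 64.3 kcal/mol above the minimum at the reactant end of the path, with C4-H3 at 1.64 Å (bond order 0.10), C3-H3 at 1.15 Å (0.81), C4-C3 at 1.80 Å (0.75).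

B: Next I want the top itself. Where does it lie?

A: In the calculation, the transition state lies at 59% of the stretch of the path in which the bonds change. On that question, the blind forecast that the transition state would be late holds: judged by how far the bond changes have come, the transition state is late.

B: How high is it?

A: The calculation gives a barrier of 83.2 kcal/mol in electronic energy above the minimum at the reactant end of the path at B3LYP-D3(BJ)/def2-SVP in the gas phase. On the same geometries the second method gives a barrier of 80.9 kcal/mol in electronic energy above the minimum at the reactant end of the path at ωB97M-V/def2-TZVP//B3LYP-D3(BJ)/def2-SVP in the gas phase.

B: Against the guessed height?

A: Here the blind forecast of 55.0 kcal/mol for the barrier in electronic energy above the minimum at the reactant end of the path at B3LYP-D3(BJ)/def2-SVP in the gas phase came out 28.2 kcal/mol too low.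

B: Now look beyond the top, at H3 between its two carbons and at the distance from C4 to C3.

A: The calculation gives that at 74% of the stretch of the path in which the bonds change the electronic energy at B3LYP-D3(BJ)/def2-SVP in the gas phase is 82.5 kcal/mol above the minimum at the reactant end of the path, with C4-H3 at 1.15 Å (bond order 0.77), C3-H3 at 1.76 Å (0.12), C4-C3 at 1.97 Å (0.25).

B: Do the three bonds change one by one? Give me the halfway marks.

A: By the bond orders, C3-H3 reaches half of its change at 43% of the stretch of the path in which the bonds change. For the other two, C4-H3 reaches half of its change at 45% of that stretch, and C4-C3 reaches half of its change at 45% of that stretch.

B: What does that leave of the expected sequence?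

A: On the sequence, the blind forecast that C4-C3 would change before C4-H3 along the path stays open: the calculation does not settle it.

B: And the number of stages?

A: On the form of the path, the forecast that the path would run in two stages does not hold: the path runs in one stage.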